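The question is how high the barrier of the step below comes out at each of three levels of theory, with two of them taken as single points on the geometries of the third.

Read the structures in `COc1cccc([N:6]=[N+:4]=[N-:5])c1.C/[CH:8]=[CH:7]\C=O>>COc1cccc([N:6]2[N:4]=[N:5][C@@H:8](C)[C@H:7]2C=O)c1`: N6 of the azide carries the benzene ring with its methoxy group, N4 is the central nitrogen, and N5 is the terminal one. In the alkene, C7 carries the aldehyde group and C8 the methyl group. Two bonds form, N6-C7 and N5-C8, and the product holds a five-membered ring of N6, N4, N5, C8 and C7. C7-C8 drops to a single bond, and so does N6-N4.

The step drawn here, read from left to right, is a 1,3-dipolar cycloaddition of an azide to an alkene.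

The saddle point and the minima on both sides were optimised at B3LYP-D3(BJ)/def2-SVP, and every other level here is a single point on those geometries. At that saddle point the reacting atoms form a ring of five atoms, and the carbonyl group on C7 is s-trans. What does the barrier come to at B3LYP-D3(BJ)/6-31G(d), and what at M06-2X/6-311+G(d,p)? And what becomes of the reaction energy?

What follows is electronic energy at B3LYP-D3(BJ)/def2-SVP in the gas phase, with each barrier counted from the separated molecules, wherever nothing else is named.

Take the change of basis set alone: in electronic energy in the gas phase, the change from B3LYP-D3(BJ)/def2-SVP to B3LYP-D3(BJ)/6-31G(d)//B3LYP-D3(BJ)/def2-SVP lowers the barrier, counted from the separated molecules, by 2.1 kcal/mol. The remaining level has another functional and another basis set, and in electronic energy in the gas phase, the change from B3LYP-D3(BJ)/def2-SVP to M06-2X/6-311+G(d,p)//B3LYP-D3(BJ)/def2-SVP raises the barrier, counted from the separated molecules, by 4.0 kcal/mol.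

How high, then, does the saddle point stand? In the calculation, keeping the structures of the saddle point and of the minima on both sides as B3LYP-D3(BJ)/def2-SVP gave them, the barrier in electronic energy above the separated molecules in the gas phase is 13.8 kcal/mol at B3LYP-D3(BJ)/def2-SVP, 11.7 kcal/mol at B3LYP-D3(BJ)/6-31G(d) and 17.8 kcal/mol at M06-2X/6-311+G(d,p).

Now the reaction energies. The step from the two reactants to `COc1cccc(N2N=N[C@@H](C)[C@H]2C=O)c1` carries a reaction energy of -24.2 kcal/mol between the separate, relaxed molecules of the two sides, in electronic energy at B3LYP-D3(BJ)/def2-SVP in the gas phase. Beside it stands a reaction energy of -25.9 kcal/mol between the separate, relaxed molecules of the two sides, in electronic energy at B3LYP-D3(BJ)/6-31G(d)//B3LYP-D3(BJ)/def2-SVP in the gas phase. The last single point brings a reaction energy of -29.9 kcal/mol between the separate, relaxed molecules of the two sides, in electronic energy at M06-2X/6-311+G(d,p)//B3LYP-D3(BJ)/def2-SVP in the gas phase.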